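`[cH:11]1[c:3]([c:5]([Cl:8])ccc1)-[c:1]1[nH:6]c(S)[n:9][c:7]1-[c:2]1[cH:10]cccc1Cl`

This case concerns an imidazole ring with a thiol on the carbon between its nitrogens and a chlorophenyl ring on each of C1 and C7.

`[cH:11]1[c:3]([c:5]([Cl:8])ccc1)-[c:1]1[nH:6]c(S)[n:9][c:7]1-[c:2]1[cH:10]cccc1Cl`

Next to the axis, C5 bears a chlorine, C11 bears a hydrogen, C7 bears an aryl ring and N6 bears a hydrogen. Behind geometries and energies stands OrbMol v2, which is a neural network potential. The moving part is the bond C1-C3, which joins the imidazole ring to the ring holding C5 and C11. What happens here is the passage of two linked aromatic rings through one plane. In the flat form C7 lines up with C11, and N6 with C5.

Working from the drawing alone, the forecaster judged that the link between the rings offered only a weak pull towards flatness, leaving contacts to set the twist. In the flat form, the forecaster reasoned, the chlorine on C5 swung past the hydrogen on N6, taken as the gentler of the possible orientations: the azole ring splayed its outer bonds to give the chlorine room, and the polar N6-H6 bond could attract it a little. On the other edge, H11 had to pass C7 and its aryl ring, which was pictured turning towards perpendicular and offering its face, though H11 still pressed on its ipso carbon and pi cloud. The flat top was then seen as paying for a pair of moderate contacts, partly repaid by regained conjugation between the rings. That reasoning led to a modest barrier, above that of an unhindered aryl azole and far from restricted rotation. For the start, the ortho chlorine and the crowded neighbouring aryl ring were thought to hold the ring planes well twisted, yet short of perpendicular, as some conjugation survived.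

Barriers count from the starting minimum, in gas-phase electronic energy, save where noted. The calculation yields a saddle point 3.8 kcal/mol above the start in electronic energy. One starting conformer stands behind the barrier. For the barrier in electronic energy the forecast stood at 6.0 kcal/mol, 2.2 kcal/mol too high. The thermal correction gives 4.6 kcal/mol as the free energy of activation at 298 K (low modes treated after Grimme), and the final form faces a barrier of 2.6 kcal/mol in electronic energy for the way back. The end lies 1.2 kcal/mol above the start in electronic energy. In free energy at 298 K, the end minus the start is 0.9 kcal/mol. The potential mimics ωB97M-V/def2-TZVPD.

Turning to the geometry of the path, the twist about C1-C3 is about 45° in the starting form, 3° at the top of the barrier and about 45° in the final form. On the twist at the start the forecaster said 52°, which is about 7° too wide. C1-C3 stays at 1.47 Å throughout. In the starting form the angle C1-C3-C11 is 119°, at the top of the barrier 118°, in the final form 119°. The torsion C7-C1-C3-C5 is 177° at the top of the barrier. Contacts on each edge of the moving ring complete the picture. On the edge where C7 faces C11, the closest contact at the top of the barrier is C2···H11 at 2.33 Å. At the top of the barrier, where N6 meets C5, H6···Cl8 is down to 2.25 Å. The group joined through C7-C2 turns as well. A second flat form, C7 beside C5, was left out.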